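I start with the bonds in `Brc1ccc([C:6]#[N+:9][CH2-:2])cc1.c1coc([C:1]#[N:4])n1>>Brc1ccc([C:6]2=[N:9][CH2:2][N:4]=[C:1]2c2ncco2)cc1`. C6-C1 forms. C2-N4 forms. Nothing is drawn as breaking outright. C1-N4 is drawn triple in the cyano group and double in the product, and C6-N9 also goes from triple to double. C6 carries the ring with the bromine, and C2 is the methylene end beside N9. The product holds a new five-membered ring. As drawn, from left to right, this step is a 1,3-dipolar cycloaddition of a nitrile ylide to a cyano group.

Now I list what is open. How high is the barrier? In which kind of energy do I quote it? From which zero do I count it?

I fix my convention now: the level is ωB97M-V/def2-TZVP//B3LYP-D3(BJ)/def2-SVP in the gas phase, the energies are given in electronic energy and a barrier is counted from the separated molecules, unless something else is named. On that footing I write down a barrier of 3.6 kcal/mol above the separated molecules, in electronic energy at ωB97M-V/def2-TZVP//B3LYP-D3(BJ)/def2-SVP in the gas phase.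

Next I walk through the kinds of energy, one at a time. Zero-point energy is the vibrational energy a molecule keeps even in its lowest state. With that term the saddle point stands at a barrier of 4.5 kcal/mol above the separated molecules, in electronic energy with zero-point energy at ωB97M-V/def2-TZVP//B3LYP-D3(BJ)/def2-SVP in the gas phase. Enthalpy is my next stop, and there I have a barrier of 4.3 kcal/mol above the separated molecules, in enthalpy at ωB97M-V/def2-TZVP//B3LYP-D3(BJ)/def2-SVP in the gas phase. Then I go to free energy, where the calculation places it at a barrier of 17.1 kcal/mol above the separated molecules, in free energy (harmonic, 1 atm) at ωB97M-V/def2-TZVP//B3LYP-D3(BJ)/def2-SVP in the gas phase. I switch the treatment of the low modes and note a barrier of 18.4 kcal/mol above the separated molecules, in free energy (low modes after Grimme, 1 atm) at ωB97M-V/def2-TZVP//B3LYP-D3(BJ)/def2-SVP in the gas phase. I switch the standard state and note a barrier of 15.2 kcal/mol above the separated molecules, in free energy (harmonic, 1 M) at ωB97M-V/def2-TZVP//B3LYP-D3(BJ)/def2-SVP in the gas phase. Both changes in one go leave me with a barrier of 16.5 kcal/mol above the separated molecules, in free energy (low modes after Grimme, 1 M) at ωB97M-V/def2-TZVP//B3LYP-D3(BJ)/def2-SVP in the gas phase.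

Now the zero of the count. The two partners also form a complex, and I can count from there. That zero brings a barrier of 10.9 kcal/mol above the complex of the two partners, in electronic energy at ωB97M-V/def2-TZVP//B3LYP-D3(BJ)/def2-SVP in the gas phase. In free energy, from the same complex, I write a barrier of 13.3 kcal/mol above the complex of the two partners, in free energy (harmonic, 1 atm) at ωB97M-V/def2-TZVP//B3LYP-D3(BJ)/def2-SVP in the gas phase. Counted from the complex of the two partners the barrier in electronic energy at B3LYP-D3(BJ)/def2-SVP in the gas phase is 9.3 kcal/mol higher than counted from the separated molecules. The depth of the complex is no sharp number here: in a double-zeta basis close partners borrow each other's basis functions, and that lowers both the complex and the transition state by a few kcal/mol against the separated molecules.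

I turn to where the step leads. The step delivers a -60.3 kcal/mol reaction energy between the minima at the two ends of the path, in electronic energy at ωB97M-V/def2-TZVP//B3LYP-D3(BJ)/def2-SVP in the gas phase. The step shows a -54.0 kcal/mol reaction energy between the minima at the two ends of the path, in electronic energy at B3LYP-D3(BJ)/def2-SVP in the gas phase.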